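The bonds to make and break carry their atom labels in this drawing: `O=[C:1]=[CH:8]Br.CC(C)(C)OC[CH:5]=[O:6]>>CC(C)(C)OC[C@@H:5]1[C@@H:8](Br)[C:1](=O)[O:6]1`. As drawn, from left to right, this step is a [2+2] cycloaddition of a ketene with a carbonyl compound to a beta-lactone. On the left stands bromoketene, `O=[C:1]=[CH:8]Br`: C1 is the central ketene carbon, double-bonded to its own oxygen and to C8, and C8 carries one hydrogen and the bromine. Beside it stands an aldehyde, `CC(C)(C)OC[CH:5]=[O:6]`, with C5 as the carbonyl carbon and O6 as its oxygen; C5 carries one hydrogen and a methylene group, which links it through an ether oxygen to a tert-butyl group. On the right stands one molecule, `CC(C)(C)OC[C@H:5]1[O:6][C:1](=O)[C@@H:8]1Br`, with a four-membered ring made of C1, C8, C5 and O6. C8-C5 forms between the bromine-bearing carbon of the ketene and the aldehyde carbon. C1-O6 forms between the central ketene carbon and the aldehyde oxygen. C8-C1 drops to a single bond, and C5-O6 drops to a single bond. C1 is the carbonyl carbon of the ring. Bromine stands on C8 and the tert-butoxymethyl group stands on C5, and each of these two ring carbons is a stereocentre as drawn. A reaction energy is the difference between the separate, relaxed molecules of the two sides; the energies are electronic, in the gas phase; the geometries come from B3LYP-D3(BJ)/def2-SVP and stay the same at both levels. This step's reaction energy is -39.7 kcal/mol at B3LYP-D3(BJ)/def2-SVP and -33.4 kcal/mol at B3LYP-D3(BJ)/def2-TZVP; that is a shift of +6.3 kcal/mol. Over 383 counted steps of this class, the median shift is +6.3 kcal/mol, with eight of ten between +5.4 kcal/mol and +7.4 kcal/mol; among those counted, this step lies inside that span. As to a further step of the class, add 6.3 kcal/mol to the value at B3LYP-D3(BJ)/def2-SVP, and the result estimates that step's reaction energy at B3LYP-D3(BJ)/def2-TZVP, allowing 1.1 kcal/mol (how far that span reaches from its median); that margin is on the change of level alone. On this step -39.7 kcal/mol plus 6.3 kcal/mol gives -33.4 kcal/mol, which is the value computed at B3LYP-D3(BJ)/def2-TZVP to the tenth.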